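Let us begin at the board with what the forecaster could see and what it could not. It had the two structures, the list of bonds that change, the level and the medium, and that was all. It had no energy, no length and no bond order from any calculation. We write the step down as drawn: `N#CC[N:4]=[N+:3]=[N-:9].Cc1ccc(C[C:5]#[CH:7])cc1>>Cc1ccc(C[c:5]2[n:4](CC#N)[n:3][n:9][cH:7]2)cc1`

The step drawn here, read from left to right, is a 1,3-dipolar cycloaddition of an azide to an alkyne.

Partner A is `N#CC[N:4]=[N+:3]=[N-:9]`, which bears N3, N4 and N9, and partner B is `[CH:7]#[C:5]Cc1ccc(C)cc1`, which bears C5 and C7.

Let us read the drawing slowly. In the azide, N4, N3 and N9 stand in a row, with N3 in the middle. N4 carries the cyanomethyl group, and N9 is the open end of the chain. In the alkyne, C7 is the terminal carbon and still bears its hydrogen, while C5 carries a para-methylbenzyl group. Two bonds form, N4-C5 and N9-C7. The product has a five-membered ring. Going round it we meet N4, N3, N9, C7 and C5, so the nitrogen with its substituent ends up bonded to the carbon with its substituent.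

Three things were up for a guess. Take the height of the barrier. The forecaster reasoned that no catalyst was present and that the alkyne was unactivated. It concluded that the barrier should lie in the range of uncatalysed azide additions to such alkynes.

Take the two forming bonds. The forecaster thought that the substituted ends, N4 and C5, would get in each other's way, and it expected N4-C5 to be the longer bond at the transition state. It reasoned that the terminal carbon should be the more open and more electron-rich site, so that N9-C7 would be the shorter one. The forecaster pictured both bonds as still long at that point.

Take the look of the transition state. The forecaster weighed the height of the barrier against the energy released by the step. It concluded that the transition state should be central.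

Now we turn to the calculation. For everything that comes, the level is ωB97X-D/def2-TZVP//B3LYP-D3(BJ)/def2-SVP in the gas phase, the energies are given in electronic energy and a barrier is counted from the complex of the two partners, unless something else is named. The saddle point between the two ends has a single imaginary frequency of 406i cm-1, and along the path the bonds change in one stage.

For the height of the climb the calculation gives a barrier of 24.8 kcal/mol in electronic energy above the complex of the two partners at ωB97X-D/def2-TZVP//B3LYP-D3(BJ)/def2-SVP in the gas phase.

The blind forecast of 24.5 kcal/mol for the barrier in electronic energy above the complex of the two partners at ωB97X-D/def2-TZVP//B3LYP-D3(BJ)/def2-SVP in the gas phase turned out 0.3 kcal/mol too low, which counts as a hit.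

Across the whole step we have a reaction energy that comes to -67.7 kcal/mol in electronic energy between the minima at the two ends of the path at ωB97X-D/def2-TZVP//B3LYP-D3(BJ)/def2-SVP in the gas phase.

Let us go to the geometry of the saddle point and take one forming bond at a time. The optimised structure has N4-C5 measuring 2.28 Å at the transition state.

The forecast of 2.30 Å for N4-C5 turned out 0.02 Å too long, which counts as a hit.

The other forming bond shows up as N9-C7 measuring 2.07 Å.

The forecast of 2.15 Å for N9-C7 turned out 0.08 Å too long, which counts as a hit.

For scale, we write beside these N4-C5 measuring 1.37 Å at the product end of the path and N9-C7 measuring 1.36 Å.

Which pair of frontier orbitals lies closer? On the alkyne side we have the HOMO of partner B at -6.5 eV at B3LYP-D3(BJ)/def2-SVP, and on the azide side the LUMO of partner A at -1.6 eV at B3LYP-D3(BJ)/def2-SVP. The gap from the HOMO of partner A to the LUMO of partner B at B3LYP-D3(BJ)/def2-SVP, 7.6 eV, is larger than the gap from the HOMO of partner B to the LUMO of partner A at B3LYP-D3(BJ)/def2-SVP, 4.9 eV.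

How far has the step come at the saddle point? For that we need a measure, and here by bond order is meant the Wiberg bond order in the IAO basis, by charge the IAO charge, at B3LYP-D3(BJ)/def2-SVP. The two forming bonds carry a bond order of 0.24 for N4-C5 at the transition state and a bond order of 0.35 for N9-C7. Along the azide chain and the alkyne the same structure carries a bond order of 1.44 for N4-N3, a bond order of 2.09 for N3-N9 and a bond order of 2.52 for C5-C7.

Let us put those forming bonds on a scale from reactant to product. N4-C5 has covered 19% of the way to its product bond order, and N9-C7 has covered 26% of the way to its product bond order. The two forming bonds have made 23% of their change in bond order on average.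

The blind forecast that the transition state would be central does not hold: this is an early transition state.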